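Which bonds have to be made and broken in `CO[C:8](/[CH:6]=[N:4]/C)=[CH:5]/[O:3][C:9](C)=O>>CO/[C:8](=[CH:6]/[N:4](C)[C:9](C)=O)[CH:5]=[O:3]`? N4-C9 forms and O3-C9 breaks. C9 is the carbonyl carbon of the acetyl group, which O3 carries in the reactant and N4 carries in the product.

The step drawn here, read from left to right, is a 1,5-shift of an acyl group from oxygen to nitrogen.

What sits at the reacting atoms in the reactant? N4 carries a methyl group and is double-bonded to C6. C6 bears one hydrogen and is joined to C8. C8 carries a methoxy group and is double-bonded to C5, which bears one hydrogen and O3. The atoms O3, C5, C8, C6 and N4 form an open chain, with the acetyl group on O3 at one end and the methyl group on N4 at the other.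

What happens to the bonds of that chain? C6-C8 rises to a double bond, and C5-O3 rises to a double bond. N4-C6 drops to a single bond, and C8-C5 drops to a single bond.

What is new in the product? C5 is now an aldehyde carbon with O3 as its carbonyl oxygen, and N4 now bears three single bonds, to the methyl group, to C6 and to C9.

Both barriers are electronic energies in the gas phase, counted from the reactant at its lowest located minimum, on geometries from B3LYP-D3(BJ)/def2-SVP. From B3LYP-D3(BJ)/def2-SVP to B3LYP-D3(BJ)/def2-TZVP this step's barrier goes from 14.7 kcal/mol to 16.3 kcal/mol: by +1.6 kcal/mol. Of its class 146 steps are computed alike: for them that move has a median of +2.0 kcal/mol, and eight of ten lie between +0.8 kcal/mol and +2.7 kcal/mol: this step lies inside that span. A next step of this class computed alike: its barrier at B3LYP-D3(BJ)/def2-SVP plus the class's median, give or take 1.2 kcal/mol, is what to expect at B3LYP-D3(BJ)/def2-TZVP: it held in eight of ten or more of these steps. With nothing added this step's barriers at B3LYP-D3(BJ)/def2-SVP and at B3LYP-D3(BJ)/def2-TZVP lie 1.6 kcal/mol apart; with the median added the sum reads 16.7 kcal/mol and misses by 0.4 kcal/mol: within the allowance. The 146 steps counted include this step.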